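I read the drawing before anything else. The step is `CCOC(=O)[C:5]([S:8][CH2:1][CH:4]=[CH2:2])=[CH2:6]>>CCOC(=O)[C:5](=[S:8])[CH2:6][CH2:2][CH:4]=[CH2:1]`. C5 carries the ester group and a double bond to the methylene end C6. C5 is also bonded to S8. S8 carries the allyl chain, which runs from the methylene C1 through C4 to the terminal methylene C2. So the vinyl part and the allyl part meet at sulfur.

The step drawn here, read from left to right, is a Claisen-type [3,3]-sigmatropic rearrangement of an allyl vinyl or allyl aryl ether, sulfide or amine.

Now I commit to the bonds. C6-C2 forms. S8-C1 breaks. C5-S8 rises to a double bond. C1-C4 rises to a double bond. C6-C5 drops to a single bond. C4-C2 drops to a single bond. The ester group stays on C5. S8, C1, C4, C2, C6 and C5 make up the ring of six reacting atoms. The shape at the transition state is a chair.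

Next I recall what a forecaster expected from these structures alone. The forecaster reasoned that the ester group would withdraw density from the vinyl carbon and ease bond formation at C6. The forecaster thought that sulfur would form a long, weak bond to C1, so breaking it should be inexpensive. The forecaster inferred a value for the barrier from those two effects. It argued that S8-C1 should break ahead of C6-C2, with the new carbon-carbon bond still long at the transition state. It reasoned that the shift would run in one stage with no intermediate. It judged that the transition state would be central.

Now the calculation. By bond order is meant the Wiberg bond order in the IAO basis. What follows is electronic energy at B3LYP-D3(BJ)/def2-SVP in the gas phase wherever nothing else is named, with each barrier counted from the minimum at the reactant end of the path.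

I walk the path from the reactant end. Take C6-C2 and S8-C1: at 24% of the stretch of the path in which the bonds change the electronic energy at B3LYP-D3(BJ)/def2-SVP in the gas phase is 11.9 kcal/mol above the minimum at the reactant end of the path, with C6-C2 at 2.39 Å (bond order 0.16), S8-C1 at 2.02 Å (0.80).

Where does the transition state lie? The transition state lies at 47% of the stretch of the path in which the bonds change. As for its position, the blind forecast that the transition state would be central holds: judged by how far the bond changes have come at the transition state, 48% on average (under 40% early, over 60% late), the transition state is central; the per cent of the stretch says where it lies on the way, which is another measure.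

How high is the climb? The calculation gives a barrier of 23.1 kcal/mol in electronic energy above the minimum at the reactant end of the path at ωB97M-V/def2-TZVP//B3LYP-D3(BJ)/def2-SVP in the gas phase. The path itself has a barrier of 18.0 kcal/mol in electronic energy above the minimum at the reactant end of the path at B3LYP-D3(BJ)/def2-SVP in the gas phase. The blind forecast of 25.0 kcal/mol for the barrier in electronic energy above the minimum at the reactant end of the path at B3LYP-D3(BJ)/def2-SVP in the gas phase was 7.0 kcal/mol too high.

The sequence comes next: the blind forecast that S8-C1 would change before C6-C2 along the path stays open: the calculation does not settle it. The forecast that the path would run in one stage holds: along the path the bonds change in one stage.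

I check C6-C2 and S8-C1 once more: at 50% of the stretch of the path in which the bonds change the electronic energy at B3LYP-D3(BJ)/def2-SVP in the gas phase is 17.8 kcal/mol above the minimum at the reactant end of the path, with C6-C2 at 1.99 Å (bond order 0.54), S8-C1 at 2.28 Å (0.47).

At 50% of that stretch the path is not yet at its end: the energy there lies 19.3 kcal/mol above the minimum at the product end of the path. Overall I get a reaction energy in electronic energy between the minima at the two ends of the path at B3LYP-D3(BJ)/def2-SVP in the gas phase that comes to -1.5 kcal/mol.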